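Exam question: how high is the barrier of this step, and what is its reaction energy, at each of four levels of theory on the same set of optimised structures?

The ring in which the bonds change at the saddle point of `CO[C:8]1=[CH:3][CH:9]=[CH:6]C1.COC(=O)C[CH:5]=[O:2]>>COC(=O)C[C@H:5]1[C@@H:6]2C[C@@:8](OC)([CH:3]=[CH:9]2)[O:2]1` has six atoms, C8, C3, C9, C6, C5 and O2, and this saddle point is endo. As drawn, from left to right, this step is a hetero-Diels-Alder reaction of a diene with a heterodienophile.

Now the two sides as drawn. In `CO[C:8]1=[CH:3][CH:9]=[CH:6]C1`, C3-C8 and C6-C9 are drawn double, and a methoxy group stands on C8. In `COC(=O)C[CH:5]=[O:2]`, C5-O2 is the double bond of the aldehyde, and an ester group is attached to C5 through a methylene carbon. Two bonds form, C6-C5 and C8-O2. C3-C8 and C6-C9 each drop to a single bond, C5-O2 drops to a single bond, and C9-C3 rises to a double bond. In `COC(=O)C[C@H:5]1[C@@H:6]2C[C@@:8](OC)([CH:3]=[CH:9]2)[O:2]1` the methoxy group still stands on C8, which now also carries O2.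

The structures leave two questions open. How high is the saddle point above the separated molecules? What energy separates the two sides?

The saddle point and the minima on both sides were optimised at B3LYP-D3(BJ)/def2-SVP in the gas phase, and each further level is a single point on those structures. What follows is electronic energy at B3LYP-D3(BJ)/def2-SVP in the gas phase, with each barrier counted from the separated molecules, wherever nothing else is named. For this step the calculation gives a barrier that comes to 7.1 kcal/mol in electronic energy above the separated molecules at B3LYP-D3(BJ)/def2-SVP in the gas phase. The step also has a reaction energy that comes to -13.5 kcal/mol in electronic energy between the separate, relaxed molecules of the two sides at B3LYP-D3(BJ)/def2-SVP in the gas phase.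

The second level keeps the functional and changes the basis set, and this single point yields a barrier that comes to 11.2 kcal/mol in electronic energy above the separated molecules at B3LYP-D3(BJ)/def2-TZVP//B3LYP-D3(BJ)/def2-SVP in the gas phase. For the two sides it yields a reaction energy that comes to -6.9 kcal/mol in electronic energy between the separate, relaxed molecules of the two sides at B3LYP-D3(BJ)/def2-TZVP//B3LYP-D3(BJ)/def2-SVP in the gas phase. Going from B3LYP-D3(BJ)/def2-SVP to B3LYP-D3(BJ)/def2-TZVP//B3LYP-D3(BJ)/def2-SVP, in electronic energy in the gas phase, raises the barrier, counted from the separated molecules, by 4.1 kcal/mol.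

Next comes a different functional with a basis set of its own, and here the step has a barrier that comes to 10.6 kcal/mol in electronic energy above the separated molecules at M06-2X/6-311+G(d,p)//B3LYP-D3(BJ)/def2-SVP in the gas phase. The two sides are separated by a reaction energy that comes to -16.3 kcal/mol in electronic energy between the separate, relaxed molecules of the two sides at M06-2X/6-311+G(d,p)//B3LYP-D3(BJ)/def2-SVP in the gas phase. Going from B3LYP-D3(BJ)/def2-SVP to M06-2X/6-311+G(d,p)//B3LYP-D3(BJ)/def2-SVP, in electronic energy in the gas phase, raises the barrier, counted from the separated molecules, by 3.5 kcal/mol.

The last level pairs a third functional with the basis set of the second level, and the single point on the saddle point and the minima gives a barrier that comes to 10.8 kcal/mol in electronic energy above the separated molecules at ωB97M-V/def2-TZVP//B3LYP-D3(BJ)/def2-SVP in the gas phase. Between the two sides stands a reaction energy that comes to -16.7 kcal/mol in electronic energy between the separate, relaxed molecules of the two sides at ωB97M-V/def2-TZVP//B3LYP-D3(BJ)/def2-SVP in the gas phase. Going from B3LYP-D3(BJ)/def2-SVP to ωB97M-V/def2-TZVP//B3LYP-D3(BJ)/def2-SVP, in electronic energy in the gas phase, raises the barrier, counted from the separated molecules, by 3.7 kcal/mol.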